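Two reactions stand side by side in this case, drawn as `Cc1ccc([NH2+:8][BH3-:6])cc1.[CH2:5]=[O:3]>>Cc1ccc([NH:8][BH2:6])cc1.[CH3:5][OH:3]` and as `Cc1ccc([NH2+:8][BH3-:6])cc1.C[CH:5]=[O:3]>>Cc1ccc([NH:8][BH2:6])cc1.C[CH2:5][OH:3]`. In both, `[BH3-:6][NH2+:8]c1ccc(C)cc1` carries H6 on boron B6 and H8 on nitrogen N8, and N8 also bears a para-methylphenyl ring. H6 passes from B6 to C5 and H8 passes from N8 to O3. The bonds H6-C5 and H8-O3 form, while B6-H6 and H8-N8 break. The one change is the group on C5: a hydrogen in `[CH2:5]=[O:3]` and a methyl in `C[CH:5]=[O:3]`. C5 is itself an atom that takes up a new bond, and O3 stands next to it.

From the structures one would expect the methyl group to make the carbonyl carbon less receptive to the incoming hydride. The forecaster reasoned as well that the methyl group would stand in the way at C5 within the cyclic transition state. The forecaster thought that the methyl group would stabilize the carbonyl double bond, and that more of that bond would have to be given up at the transition state. The forecaster assumed that both complexes would be weakly bound and would differ little in binding. The forecaster concluded that the hydrogen member would have the lower barrier, and it judged how wide the gap would be.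

Unless something else is named, an energy here is an electronic energy at ωB97M-V/def2-TZVP on geometries from B3LYP-D3(BJ)/def2-SVP in the gas phase, and a barrier is counted from the complex of the two partners. As to the order of the two members, the blind forecast that the hydrogen member would have the lower barrier holds: the barrier in electronic energy above the complex of the two partners at ωB97M-V/def2-TZVP//B3LYP-D3(BJ)/def2-SVP in the gas phase for the hydrogen member, 11.3 kcal/mol, is lower than that for the methyl member, 15.3 kcal/mol. The blind forecast of 3.0 kcal/mol for the gap by which the hydrogen member would lie below the other, both barriers taken in electronic energy above the complex of the two partners at ωB97M-V/def2-TZVP//B3LYP-D3(BJ)/def2-SVP in the gas phase, came out 1.0 kcal/mol too small, which counts as a hit. Across the change on C5, the barrier in electronic energy above the complex of the two partners at ωB97M-V/def2-TZVP//B3LYP-D3(BJ)/def2-SVP in the gas phase of the methyl member lies 4.0 kcal/mol above that of the hydrogen member.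

For the bonds at each saddle point, by bond order is meant the Wiberg bond order in the IAO basis, at B3LYP-D3(BJ)/def2-SVP. The transition state is early in both members. The group stands on C5. The next bonds to ask about are H6-C5 and B6-H6, the two that share H6. At the transition state of the hydrogen member, B6-H6 and H6-C5 are about equally far along, and at the transition state of the methyl member, B6-H6 and H6-C5 are about equally far along. The two members are about the same in the mean share of their change in bond order that the four forming and breaking bonds have made, the share of its change in bond order that H6-C5 has made, the share of its change in bond order that H8-N8 has made, the share of its change in bond order that B6-H6 has made and the synchronicity, all at the transition state.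

The bond to ask about at O3, the atom next to C5, is H8-O3. The share of its change in bond order that H8-O3 has made at the transition state of the hydrogen member, 24%, is smaller than that at the transition state of the methyl member, 30%. Within each member, this bond can be set beside B6-H6: at the transition state of the hydrogen member, H8-O3 is less advanced than B6-H6, and at the transition state of the methyl member, H8-O3 is less advanced than B6-H6. At the transition state of the hydrogen member, H6-C5 is further along than H8-O3. The two bonds that share H8 come next: H8-O3 and H8-N8 are about equally far along at the transition state of the hydrogen member, and H8-O3 and H8-N8 are about equally far along at the transition state of the methyl member.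

Where the step ends, the reaction energy in electronic energy between the minima at the two ends of the path at ωB97M-V/def2-TZVP//B3LYP-D3(BJ)/def2-SVP in the gas phase for the hydrogen member, -24.4 kcal/mol, is lower than that for the methyl member, -20.8 kcal/mol. The calculation also gives a barrier for the hydrogen member of 6.8 kcal/mol in electronic energy above the complex of the two partners at B3LYP-D3(BJ)/def2-SVP in the gas phase. Beside it stands a barrier for the methyl member of 11.0 kcal/mol in electronic energy above the complex of the two partners at B3LYP-D3(BJ)/def2-SVP in the gas phase.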